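We write the step on the board: `n1c(OCC#C)c2c(C[CH2:9]CNC2)o1.c1cc2c(C([N:1](C2=O)[O:8])=O)cc1>>[CH:9]1CNCc2c(onc2OCC#C)C1.c12ccccc2C([N:1]([OH:8])C1=O)=O`. The forecaster pictured O8 reaching for H9 on C9 in a nearly collinear arrangement of carbon, hydrogen and oxygen. This is a hydrogen atom transfer to the phthalimide N-oxyl radical. On the board, C9-H9 breaks and H9-O8 forms. The forecaster was shown the structures, the changing bonds, the method and what was asked, but no number. Let us stay for a moment with the substrate and its seven-membered ring, joined to the isoxazole at two shared atoms.

The forecaster reasoned that C9 lay one carbon away from the ring nitrogen and one carbon away from the carbon on the isoxazole. It expected a plain secondary alkyl radical with no lone-pair or pi delocalisation to help. It thought the electron-poor oxyl would prefer hydridic hydrogens. The forecaster argued that the amine nitrogen would pull electrons through the sigma bonds, and that this would slightly disfavour the polar part of the transition state. The forecaster reasoned that the oxygen-hydrogen bond made would be weaker than the carbon-hydrogen bond lost, so the step should be uphill. An uphill step of this kind should have a late transition state, with H9 closer to O8 than to C9.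

For the free energy, the forecaster expected loss of the stretching zero-point energy to pull the barrier down. Stiffening of the soft modes should push it back up. Contacts between the amine hydrogen and the imide carbonyl groups might also have to be partly given up if the partners had to reorient to reach C9.

Now we turn to the calculation. Behind both energies and geometries stands a neural network potential, OrbMol v2. The potential imitates ωB97M-V/def2-TZVPD. A small network trained on related steps at the potential's target DFT level corrected the electronic energies. Here, the measure is gas-phase free energy (298 K and 1 atm, low modes treated after Grimme), from the complex of both partners. The balance of this step shows an energy of reaction of 15.4 kcal/mol from start to end of the path, the products staying together as one complex. For the height of the step, we write down an activation barrier of 21.7 kcal/mol. The blind guess of 17.0 kcal/mol for the barrier lay 4.7 kcal/mol too low. Only one starting conformer and arrangement of the partners was followed.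

On the imide side we read an N1-O8 distance of 1.25 Å at the path's reactant end, an N1-O8 distance of 1.33 Å in the transition structure and an N1-O8 distance of 1.36 Å at the product end. At C9 we find a C9-H9 distance of 1.09 Å at the reactant end and a C9-H9 distance of 1.35 Å at the saddle point. The guess of 1.33 Å for C9-H9 turned out 0.02 Å too short. The oxygen side carries an H9-O8 distance of 0.98 Å at the path's end beside H9-O8 of length 1.18 Å in the transition state. The guess of 1.19 Å for H9-O8 lay 0.01 Å too long. Thermal terms were taken from the potential without the correction.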